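Take the reaction as drawn, and read off which groups sit on and next to the reacting atoms: `C/[C:8](=[CH:3]/[C:7](C(F)(F)F)=[O:2])[O:6][C:9](=O)CC#N>>C[C:8](/[CH:3]=[C:7](/C(F)(F)F)[O:2][C:9](=O)CC#N)=[O:6]`. As drawn, from left to right, this step is a 1,5-shift of an acyl group between the two oxygens of an enol ester of a 1,3-dicarbonyl compound.

What does C8 carry in the reactant? It has a methyl group, a double bond to C3 and a single bond to O6. C3 bears one hydrogen and links C8 to C7. And C7? It bears a trifluoromethyl group and a double bond to O2, so it is a ketone carbon. O6 joins C8 to C9, and C9 is the acyl carbon, with its own carbonyl oxygen and a methylene group that carries a cyano group. You therefore have a chain of five atoms, O2, C7, C3, C8 and O6, with an oxygen at each end and the acyl group on O6. The two ends differ: next to O2 stands C7 with the trifluoromethyl group, and next to O6 stands C8 with the methyl group.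

Is anything lost or gained? Nothing is: one molecule stands on each side, with the same atoms.

Which bonds have to change? Start with the acyl carbon. O6-C9 breaks, and O2-C9 forms. C9 keeps its carbonyl oxygen and its methylene group, and the cyano group lies outside the bonds that change.

Now take the chain between the two oxygens. O2-C7 drops to a single bond, and C7-C3 rises to a double bond. C3-C8 drops to a single bond, and C8-O6 rises to a double bond. All four bonds of the chain change their order.

What is new in the product, then? C8 is now a ketone carbon bearing its methyl group, with O6 as its carbonyl oxygen. C7 now bears the trifluoromethyl group and O2, and O2 holds the acyl group.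

In this class one molecule passes through the saddle point; level, geometries and harmonic frequencies: B3LYP-D3(BJ)/def2-SVP; an ideal gas, 298.15 K, 1 atm; barriers count from the reactant at its lowest located minimum. A Gibbs free energy of activation adds to the electronic barrier the changes in zero-point energy, thermal enthalpy and, times minus the temperature, entropy. A correction of +0.7 kcal/mol leads from 12.3 kcal/mol in electronic energy to 13.0 kcal/mol in free energy. One molecule keeps its translation and nearly all its rotation: the entropy term alone comes to +1.9 kcal/mol. Four in five of 213 counted reactions of the class show a correction from -0.2 kcal/mol to +1.6 kcal/mol, median +0.7 kcal/mol; here it lies inside that range. Among these reactions a correction of +0.7 kcal/mol brought the electronic barrier to the one in free energy, within a margin of 0.9 kcal/mol, in at least four cases in five. Here: 12.3 kcal/mol plus 0.7 kcal/mol makes 13.0 kcal/mol, against 13.0 kcal/mol computed: 0.0 kcal/mol apart, inside the margin.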